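The forecaster saw the structures, the bonds that change, the level, the medium and the question, and it saw no number of the calculation. The step as drawn: `Clc1ccc(/[CH:4]=[S+:1]/[O-:9])cc1.C[C:2]#[C:3]Br>>C[C:2]1=[C:3](Br)[O:9][S:1][C@@H:4]1c1ccc(Cl)cc1`.

As drawn, from left to right, this step is a 1,3-dipolar cycloaddition of a sulfine (a thiocarbonyl oxide) to an alkyne.

Partner A is `[O-:9]/[S+:1]=[CH:4]/c1ccc(Cl)cc1`, which bears S1, C4 and O9, and partner B is `C[C:2]#[C:3]Br`, which bears C2 and C3. In partner A, C4 bears one hydrogen and the chlorophenyl ring and is double-bonded to S1. S1 also carries O9, with the formal plus on sulfur and the formal minus on oxygen. In partner B a triple bond joins C2, which carries the methyl group, to C3, which carries the bromine. The bonds that must form are C4-C2 and O9-C3. As drawn, C4-S1 drops to a single bond, and a double bond joins C2 and C3 in the product. That product is a five-membered ring of sulfur, oxygen and three carbons.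

The forecaster pictured partner A as a three-atom dipole running from C4 through S1 to O9. It reasoned that the two new bonds would form out of step. It judged C4 to be the softer terminus, with the bulk of the frontier-orbital density. It thought the oxygen end hard and tightly held by sulfur. The carbon-carbon contact should then run ahead. The forecaster thought the bromine on C3 would polarise the triple bond and leave C2 as the electrophilic end for C4 to attack. Oxygen should then reach C3 at a later point, with the O9-C3 distance expected to stay the longer of the two at the saddle.

For the height of the climb, the forecaster argued that both partners are closed-shell and that the alkyne is only moderately activated. The forecaster reasoned from those two points toward a figure for the barrier. The look of the saddle came from the overall balance. The forecaster reasoned that the product gains a strong carbon-oxygen bond and a carbon-carbon bond while giving up only a pi bond and the delocalisation of the dipole. It expected a substantially exothermic step and a saddle point roughly midway along the coordinate.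

Now the calculation, energies to begin with. Unless something else is named, an energy here is an electronic energy at ωB97M-V/def2-TZVP on geometries from B3LYP-D3(BJ)/def2-SVP in the gas phase, and a barrier is counted from the separated molecules.

How high is the climb? The barrier in electronic energy above the separated molecules in the gas phase, always with the saddle point and the minima on both sides as optimised at B3LYP-D3(BJ)/def2-SVP, comes to 11.6 kcal/mol at B3LYP-D3(BJ)/def2-SVP, 20.5 kcal/mol at B3LYP/6-31G(d), 11.2 kcal/mol at B3LYP-D3(BJ)/6-31G(d), 18.4 kcal/mol at B3LYP-D3(BJ)/def2-TZVP and 20.9 kcal/mol at ωB97M-V/def2-TZVP. The blind forecast of 24.0 kcal/mol for the barrier in electronic energy above the separated molecules at ωB97M-V/def2-TZVP//B3LYP-D3(BJ)/def2-SVP in the gas phase lies 3.1 kcal/mol over the calculated value.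

What does the climb cost each partner? The electronic distortion energy of partner A at B3LYP-D3(BJ)/def2-SVP in the gas phase, 9.1 kcal/mol, is smaller than that of partner B, 12.9 kcal/mol. Set against that comes an electronic interaction energy of -10.3 kcal/mol between the two distorted partners at the transition state at B3LYP-D3(BJ)/def2-SVP in the gas phase. A check on the medium: going from the gas phase to the SMD (solvation model based on density) continuum model of acetonitrile at B3LYP-D3(BJ)/def2-SVP, in electronic energy, raises the barrier, counted from the separated molecules, by 1.6 kcal/mol. Going from the gas phase to the SMD (solvation model based on density) continuum model of toluene at B3LYP-D3(BJ)/def2-SVP, in electronic energy, raises the barrier, counted from the separated molecules, by 1.4 kcal/mol. For the whole step, the calculation has a -55.2 kcal/mol reaction energy in electronic energy between the separate, relaxed molecules of the two sides at ωB97M-V/def2-TZVP//B3LYP-D3(BJ)/def2-SVP in the gas phase.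

On to the geometry. The saddle point carries a single imaginary frequency of 404i cm-1. The optimised structure has C4-C2 at 2.31 Å at the transition state. The forecast of 2.15 Å for C4-C2 is 0.16 Å shorter than the calculated value. The second new contact stands with O9-C3 at 2.13 Å. The forecast of 2.40 Å for O9-C3 is 0.27 Å longer than the calculated value. The guess that O9-C3 would stay the longer contact at the saddle does not hold: it is the shorter. For scale, the finished ring has C4-C2 at 1.52 Å at the product end of the path and O9-C3 at 1.35 Å.

How far have the bonds come at that point? One convention goes down here: bond orders are Wiberg bond orders in the IAO basis and charges are IAO charges, at B3LYP-D3(BJ)/def2-SVP. The forming pair shows a C4-C2 bond order of 0.29 at the transition state and an O9-C3 bond order of 0.29. The bonds of the old framework stand with a C4-S1 bond order of 1.30, a C2-C3 bond order of 2.41 and an O9-S1 bond order of 1.16. Along the path the bonds change in one stage, and along the path C4-C2 and O9-C3 change together. Of the stretching of the two forming bonds in the imaginary mode, C4-C2 makes up 47%. C4-C2 stands at 29% of its change in bond order at the transition state, and O9-C3 stands at 27% of its change in bond order. The two forming bonds have made 28% of their change in bond order on average, and the structure has a synchronicity of 0.95 at the transition state. The blind forecast that the transition state would be central does not hold: the saddle point is early.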